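Let us put both partners on the board and read what sits around the reacting atoms. The acid is `C[C:2](O)=[O:4]`: C2 carries a methyl group, a hydroxyl group and the doubly bonded oxygen O4. The amine is `C#[C:5][CH:6](C)[NH2:9]`: C6 carries a methyl group, the amino nitrogen N9 and the alkyne carbon C5, and C5 is joined by the triple bond to a terminal carbon that bears one hydrogen. H9 is one of the hydrogens on N9.

Now the bookkeeping. C5-C2 forms and H9-O4 forms. C6-C5 breaks and N9-H9 breaks. C6-N9 rises to a double bond, and C2-O4 drops to a single bond. What leaves the board is the imine `[H]/[N:9]=[CH:6]\C` and the diol `C#[C:5][C:2](C)(O)[OH:4]`, in which C2 has the alkynyl group, the methyl group and two hydroxyl groups. The reacting atoms H9, N9, C6, C5, C2 and O4 form a ring of six atoms at the transition state.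

What would one expect with nothing but these drawings? The forecaster reasoned that cutting a carbon-carbon single bond while a weakly acidic amine proton has to go should be costly, and that a linear alkyne unit, which it mistakenly placed inside the ring (C5 is a ring atom, but the triple bond lies outside), should add to the cost. It thought the imine and the diol would be less stable than the acid and the amine, so it expected a late transition state. For the proton, the forecaster argued that O4 would accept H9 only once C2 had turned tetrahedral. It therefore expected N9-H9 to change before H9-O4. The forecaster pictured the carbon skeleton reorganising in the opening part and the proton shift finishing the rest, so the path should run in two stages.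

Now we walk the path. Our conventions, said once: the level is B3LYP-D3(BJ)/def2-SVP in the gas phase and the energies are given in electronic energy, unless something else is named; a barrier is counted from the complex of the two partners; and the charges are IAO charges and the bond orders are of Wiberg's kind, in the IAO basis.

We begin at the reactant end, looking at how close C5 stands to C2 and H9 to O4: 1% into the stretch of the path in which the bonds change, the electronic energy at B3LYP-D3(BJ)/def2-SVP in the gas phase stands at 20.8 kcal/mol above the complex of the two partners; C5-C2 is 2.39 Å long (bond order 0.06), H9-O4 is 1.77 Å long (0.06), C6-C5 is 1.54 Å long (0.96), N9-H9 is 1.01 Å long (0.86).

Where does the top of the hill lie? In the calculation, the transition state lies at 53% of the stretch of the path in which the bonds change. On the position of that saddle point, the blind forecast that the transition state would be late does not hold: judged by how far the bond changes have come, the transition state is central.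

How high is it? The path's own summit corresponds to a barrier in electronic energy above the complex of the two partners at B3LYP-D3(BJ)/def2-SVP in the gas phase that comes to 60.3 kcal/mol. Beside it we write the second level, which yields a barrier in electronic energy above the complex of the two partners at ωB97M-V/def2-TZVP//B3LYP-D3(BJ)/def2-SVP in the gas phase that comes to 65.9 kcal/mol. The blind forecast of 48.0 kcal/mol for the barrier in electronic energy above the complex of the two partners at B3LYP-D3(BJ)/def2-SVP in the gas phase was 12.3 kcal/mol too low.

Past the summit, the thing to watch is the proton between N9 and O4, and what is left between C6 and C5: 74% into the stretch of the path in which the bonds change, the electronic energy at B3LYP-D3(BJ)/def2-SVP in the gas phase stands at 47.4 kcal/mol above the complex of the two partners; C5-C2 is 1.61 Å long (bond order 0.88), H9-O4 is 1.03 Å long (0.62), C6-C5 is 2.26 Å long (0.14), N9-H9 is 1.45 Å long (0.26).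

Do the carbon and the proton move as one? As for the sequence, along the path C5-C2 changes before H9-O4, and along the path N9-H9 lags behind C5-C2. For the two bonds to H9 themselves: the blind forecast that N9-H9 would change before H9-O4 along the path stays open: the calculation does not settle it. That leaves the number of stages, where the forecast that the path would run in two stages does not hold: along the path the bonds change in one stage.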